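Two new bonds have to be made in `O=[N+]([O-])/[CH:5]=[CH:4]/[CH:9]=[CH2:2].COC(=O)C[CH:6]=[O:7]>>COC(=O)C[C@@H:6]1[C@H:5]([N+](=O)[O-])[CH:4]=[CH:9][CH2:2][O:7]1`: C5-C6 forms between the nitro-bearing end of the chain and the carbonyl carbon, and C2-O7 forms between the methylene end of the chain and the carbonyl oxygen. The drawing breaks no bond outright. Instead, C6-O7 drops to a single bond, C5-C4 drops to a single bond and C9-C2 drops to a single bond, while C4-C9 rises to a double bond.

The product is thus a ring of six atoms that holds O7. The nitro group stays on C5, and the side chain with the methyl ester stays on C6.

The step drawn here, read from left to right, is a hetero-Diels-Alder reaction of a diene with a heterodienophile.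

Where was the saddle point located? It was optimised at B3LYP-D3(BJ)/def2-SVP, as were the minima on both sides. At this endo saddle point, the reacting atoms form a ring of six atoms. Every other level enters as a single point on those geometries.

Two questions are open. How much does the barrier change from level to level, and how high is it at each one? The level is B3LYP-D3(BJ)/def2-SVP in the gas phase, the energies are given in electronic energy and a barrier is counted from the separated molecules, unless something else is named.

What does a move to B3LYP/6-31G(d) do to the barrier? From B3LYP-D3(BJ)/def2-SVP to B3LYP/6-31G(d)//B3LYP-D3(BJ)/def2-SVP the barrier, counted from the separated molecules, rises by 10.6 kcal/mol; both barriers are in electronic energy in the gas phase.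

And a move to PBE0-D3(BJ)/def2-TZVP? From B3LYP-D3(BJ)/def2-SVP to PBE0-D3(BJ)/def2-TZVP//B3LYP-D3(BJ)/def2-SVP the barrier, counted from the separated molecules, rises by 3.2 kcal/mol; both barriers are in electronic energy in the gas phase.

Now for the barriers themselves, taken in the same sequence of levels. With the saddle point and the minima on both sides kept as optimised at B3LYP-D3(BJ)/def2-SVP, the barrier in electronic energy above the separated molecules in the gas phase comes to 16.0 kcal/mol at B3LYP-D3(BJ)/def2-SVP, 26.6 kcal/mol at B3LYP/6-31G(d) and 19.2 kcal/mol at PBE0-D3(BJ)/def2-TZVP.

What remains is the energy between the two open-chain molecules on the left and the ring on the right. The calculation assigns the step a reaction energy of -28.9 kcal/mol at B3LYP-D3(BJ)/def2-SVP in the gas phase, in electronic energy, between the separate, relaxed molecules of the two sides. Next comes a reaction energy of -18.9 kcal/mol at B3LYP/6-31G(d)//B3LYP-D3(BJ)/def2-SVP in the gas phase, in electronic energy, between the separate, relaxed molecules of the two sides. The third entry is a reaction energy of -30.3 kcal/mol at PBE0-D3(BJ)/def2-TZVP//B3LYP-D3(BJ)/def2-SVP in the gas phase, in electronic energy, between the separate, relaxed molecules of the two sides.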